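`C[C@H:6]1[CH:2]=[C:5](C=O)[CH2:9][C:7]1=[O:3]>>C/[CH:6]=[CH:2]/[C:5](C=O)=[CH2:9].[C-:7]#[O+:3]`

`C[C@H:6]1[CH:2]=[C:5](C2CCC2)[CH2:9][C:7]1=[O:3]>>C/[CH:6]=[CH:2]/[C:5](C1CCC1)=[CH2:9].[C-:7]#[O+:3]`

Each of the two reactions drawn here, read from left to right, is a cheletropic loss of carbon monoxide from a cyclic ketone to a diene.

The single change between the two structures is the group on C5: a formyl group in the formyl member, a cyclobutyl group in the cyclobutyl member. Each reactant is a five-membered cyclic ketone with one carbon-carbon double bond in the ring. In ring order stand C7, which carries the carbonyl oxygen O3; C6, which bears a methyl group and is a stereocentre as drawn; C2 and C5, joined by the double bond; and the methylene carbon C9, bonded to C7. The drawn bond changes are the same in the formyl member and the cyclobutyl member. C6-C7 breaks and C9-C7 breaks, so C7 leaves the ring with O3 as carbon monoxide. No bond forms between atoms that were apart. C6-C2 rises to a double bond, C5-C9 rises to a double bond, C7-O3 rises to a triple bond, and C2-C5 drops to a single bond. C5 stands at neither end of a breaking bond; it is next to C9, one end of C9-C7. The products are carbon monoxide and an open-chain diene whose four diene carbons run C6, C2, C5, C9.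

Every barrier below is an electronic energy at B3LYP-D3(BJ)/def2-SVP; a gap is called only where it is larger than 1.0 kcal/mol; the zero of both barriers is the reactant at its lowest located minimum; each structure is the one optimised in the gas phase, and the solvent model is laid on it by a single point.

In the gas phase the barrier is 49.6 kcal/mol for the formyl member and 52.5 kcal/mol for the cyclobutyl member; the gap is 2.9 kcal/mol, and the lower barrier is the formyl member's.

The barriers in a conductor-like polarizable continuum model of acetonitrile are 51.4 kcal/mol for the formyl member and 54.3 kcal/mol for the cyclobutyl member: the formyl member has the lower one, by 2.9 kcal/mol.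

With the change of medium the formyl member's barrier moves by +1.8 kcal/mol and the cyclobutyl member's by +1.8 kcal/mol; the gap, the cyclobutyl member's barrier less the formyl member's, stays at +2.9 kcal/mol: no move, to the tenth.

Taking the counted pairs of the class together, 320 pairs of 264 reactions, the median size of a barrier's move is 2.0 kcal/mol, that of a gap's move 0.3 kcal/mol; 0.6 kcal/mol or less holds for eight of ten gaps; 131 of the pairs have a gap that is called in the gas phase: in the conductor-like model of acetonitrile the order is kept in 116 of these, turned round in none and too close to call in 15; this pair is one of those counted.

Where a further pair of the class comes in, what the gap is in the gas phase serves as the estimate in the conductor-like model of acetonitrile, and 0.6 kcal/mol is what eight of ten keep within; against a gap's 0.3 kcal/mol, a barrier's own median move is 2.0 kcal/mol: twice as much or more; these numbers leave aside how near the continuum model comes to the truth.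

Worked on this pair: a move of 0.0 kcal/mol, within the 0.6 kcal/mol that eight of ten keep; the pair's order holds: the formyl member has the lower barrier in the gas phase and in the conductor-like model of acetonitrile.

How often such an estimate holds was counted on some computed cases of the class; for further cases it may hold less often.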